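`C/[CH:6]=[C:9](Cl)/[CH:2]=[CH:5]\[CH3:4]`

A: Start with the groups. The chlorine sits on C9, the carbon between C6 and C2. C6 carries a methyl group and one hydrogen. C4 is a methyl carbon at the other end of the chain, and H4 is one of its three hydrogens. The drawing: `C/[CH:6]=[C:9](Cl)/[CH:2]=[CH:5]\[CH3:4]>>C[CH2:6]/[C:9](Cl)=[CH:2]\[CH:5]=[CH2:4]`.

B: What stands on C2 and C5?

A: One hydrogen each, and no substituent. The carbons run C4, C5, C2, C9, C6, five in a row, with the methyl group of C6 at the end.

B: Which bonds change in the drawing?

A: H4 moves from C4 to C6, so H4-C4 breaks and H4-C6 forms. Along the chain, C4-C5 rises to a double bond and C2-C9 rises to a double bond. C5-C2 drops to a single bond and C9-C6 drops to a single bond. The chlorine stays on C9 on both sides.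

B: Name the step.

A: As drawn, from left to right, this step is a [1,5]-sigmatropic hydrogen shift.

B: Then we need numbers. How are they counted?

A: Unless something else is named, an energy here is an electronic energy at B3LYP-D3(BJ)/def2-SVP in the gas phase and a barrier is counted from the minimum at the reactant end of the path. The charges are IAO charges and the bond orders are of Wiberg's kind, in the IAO basis.

B: Where does the transition state lie?

A: The transition state lies at 45% of the stretch of the path in which the bonds change. Watch H4 and its two carbons, C4 and C6, on the computed path: once 45% of the stretch of the path in which the bonds change lies behind, the electronic energy at B3LYP-D3(BJ)/def2-SVP in the gas phase has come to 34.8 kcal/mol above the minimum at the reactant end of the path; H4-C6 measures 1.43 Å (bond order 0.46), H4-C4 measures 1.44 Å (0.46).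

B: How high is the barrier of this step?

A: The climb comes out as a barrier of 34.8 kcal/mol above the minimum at the reactant end of the path, in electronic energy at B3LYP-D3(BJ)/def2-SVP in the gas phase. Beside it the calculation places a barrier of 38.7 kcal/mol above the minimum at the reactant end of the path, in electronic energy at ωB97M-V/def2-TZVP//B3LYP-D3(BJ)/def2-SVP in the gas phase.

B: Do the two bonds at H4 change as a pair or one after the other?

A: Along the path H4-C4 and H4-C6 change together. Bond by bond, H4-C4 has made half of its change by 44% of the stretch of the path in which the bonds change, and H4-C6 has made half of its change by 46% of that stretch.

B: How far have the bond changes come at the transition state?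

A: Judged by how far the bond changes have come at the transition state, 51% on average (under 40% early, over 60% late), the transition state is central; the per cent of the stretch says where it lies on the way, which is another measure.

B: Take me along the path towards C6.

A: Look again at H4-C6 and H4-C4: once 76% of the stretch of the path in which the bonds change lies behind, the electronic energy at B3LYP-D3(BJ)/def2-SVP in the gas phase has come to 21.7 kcal/mol above the minimum at the reactant end of the path; H4-C6 measures 1.12 Å (bond order 0.83), H4-C4 measures 1.87 Å (0.09). The point at 76% of that stretch is not the path's end: its energy stands 18.4 kcal/mol above the minimum at the product end of the path. The step has a reaction energy of 3.3 kcal/mol between the minima at the two ends of the path, in electronic energy at B3LYP-D3(BJ)/def2-SVP in the gas phase.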